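I start with the drawing: `COc1ccc([N:9]2[CH2:8][C:1](C)(C)[C:5]2=O)cc1>>COc1ccc([N:9]=[C:5]=O)cc1.C[C:1](C)=[CH2:8]`. The reactant holds a four-membered ring of N9, C8, C1 and C5. C5 carries the carbonyl oxygen. C1 carries two methyl groups. C8 is a plain methylene. N9 carries the 4-methoxyphenyl group. Two ring bonds must break, C1-C5 and C8-N9. C1-C8 rises to a double bond, and N9-C5 rises to a double bond. The ring opens into two molecules, `COc1ccc(N=C=O)cc1` and `C=C(C)C`.

Now the partner, `C[C:1]1(C)[CH2:8][N:9](c2c(F)c(F)c(F)c(F)c2F)[C:5]1=O`. I see the same ring and the same two methyl groups on C1. One thing is changed: pentafluorophenyl stands on N9 in place of 4-methoxyphenyl. That group sits directly on an atom that loses a bond. N9 is also bonded to C5, so the C1-C5 bond stands one atom away from the group.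

That leaves me with three questions. What does this swap do to the barrier? What happens to the bond on N9 at the transition state? What happens to the bond one atom away?

I take the energy question now. The level is ωB97M-V/def2-TZVP//B3LYP-D3(BJ)/def2-SVP in the gas phase, the energies are given in electronic energy and a barrier is counted from the reactant at its lowest located minimum, unless something else is named. From the 4-methoxyphenyl member to the pentafluorophenyl member the barrier in electronic energy above the reactant at its lowest located minimum at ωB97M-V/def2-TZVP//B3LYP-D3(BJ)/def2-SVP in the gas phase goes down by 4.8 kcal/mol, from 59.5 kcal/mol to 54.7 kcal/mol.

Next I look at each transition state. By bond order is meant the Wiberg bond order in the IAO basis, at B3LYP-D3(BJ)/def2-SVP. I begin with the bond on N9, the atom that carries the change. The 4-methoxyphenyl member shows C8-N9 measuring 2.35 Å at the transition state of the 4-methoxyphenyl member, and the pentafluorophenyl member shows C8-N9 measuring 2.32 Å at the transition state of the pentafluorophenyl member.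

Now I move one atom along, to the other breaking bond. C1-C5 at the transition state of the pentafluorophenyl member, 1.79 Å, is longer than that bond at the transition state of the 4-methoxyphenyl member, 1.72 Å.

Which of the two bonds has come further in each member? At the transition state of the 4-methoxyphenyl member, C1-C5 is less advanced than C8-N9, and at the transition state of the pentafluorophenyl member, C1-C5 is less advanced than C8-N9.

How far have the two bonds come on average? The mean share of their change in bond order that the two breaking bonds have made at the transition state of the 4-methoxyphenyl member, 54%, is smaller than that at the transition state of the pentafluorophenyl member, 60%.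

How evenly do they change? The synchronicity at the transition state of the 4-methoxyphenyl member, 0.58, is smaller than that at the transition state of the pentafluorophenyl member, 0.67.

Where on the path does each saddle point stand? The transition state is central in both members.

Where does each step end? The reaction energy in electronic energy between the separate, relaxed molecules of the two sides at ωB97M-V/def2-TZVP//B3LYP-D3(BJ)/def2-SVP in the gas phase for the pentafluorophenyl member, 16.5 kcal/mol, is lower than that for the 4-methoxyphenyl member, 18.5 kcal/mol.

I have one comparison left to make. Does the barrier go along with the C1-C5 distance at the transition state in this pair?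

In this pair the lower barrier in electronic energy above the reactant at its lowest located minimum at ωB97M-V/def2-TZVP//B3LYP-D3(BJ)/def2-SVP in the gas phase goes with the longer C1-C5 distance at the transition state.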